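How much of this transition state could anyone work out from the drawing alone, before any calculation?

Let us begin with what the forecaster could see, and what it could not. It had the structures, the list of bonds that change, the level and the medium, and it had no number from the calculation at all: no energy, no length, no bond order. So everything it said had to come from reading the molecules.

You can do the same reading now. The step as drawn is `CC(C)/[CH:3]=[S+:8]/[O-:4].COC(OC)[C:2]#[CH:7]>>COC(OC)[C:2]1=[CH:7][C@H:3](C(C)C)[S:8][O:4]1`. The step drawn here, read from left to right, is a 1,3-dipolar cycloaddition of a sulfine (a thiocarbonyl oxide) to an alkyne. Partner A is `CC(C)/[CH:3]=[S+:8]/[O-:4]`, which bears C3, O4 and S8, and partner B is `[CH:7]#[C:2]C(OC)OC`, which bears C2 and C7.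

Go through the atoms one at a time. In partner A, C3 carries a hydrogen and the isopropyl group, and it is doubly bonded to S8, which in turn carries O4. As drawn, S8 bears a formal positive charge and O4 a formal negative charge. In partner B, C2 carries the dimethoxymethyl group and is triply bonded to C7, the terminal carbon with its hydrogen. Two bonds form, C3-C7 and O4-C2. They join the chain of C3, S8 and O4 to the two alkyne carbons, so a five-membered ring closes with C2, C7, C3, S8 and O4 as its members. In the product C3-S8 drops to a single bond, and C2 and C7 stay joined by a double bond. The product carries no formal charges.

Now follow the forecaster from that reading to its figures. The forecaster reasoned that the triple bond would be stiff and would resist the approach. It reasoned that a sulfine would be a reactive partner, and it reasoned that this reactivity should offset the stiffness. The forecaster concluded that these two effects would settle on one figure for the barrier above the complex of the two partners. The forecaster pictured the carbon end of the sulfine as the stronger nucleophile and the oxygen end as a weak one. It expected C3-C7 to be the shorter of the forming bonds at the transition state, and it expected O4-C2 to stay long at that point. The forecaster thought the alkyne would bend only mildly there. The forecaster judged that the transition state would be central on the path.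

Each of those ideas can now be set beside the calculation. Start with the overall course of the reaction. The path runs in one stage.

Next comes the carbon-carbon contact at the saddle point. The optimised structure has a C3-C7 distance of 2.19 Å at the transition state. The forecast of 2.20 Å for C3-C7 was 0.01 Å too long, which counts as a hit. The path closes with a C3-C7 distance of 1.51 Å at the product end of the path.

Turn now to the oxygen-carbon contact, which you can follow the same way. The computed geometry shows an O4-C2 distance of 2.23 Å at the transition state. The forecast of 2.50 Å for O4-C2 was 0.27 Å too long. The path closes here with an O4-C2 distance of 1.36 Å at the product end of the path.

A second measure helps at this point. The bond orders are of Wiberg's kind, in the IAO basis and the charges are IAO charges, at B3LYP-D3(BJ)/def2-SVP. The two forming bonds carry a bond order of 0.35 for C3-C7 at the transition state and a bond order of 0.26 for O4-C2. Among the bonds already present in the partners, the same structure shows a bond order of 1.34 for C3-S8, a bond order of 2.51 for C7-C2 and a bond order of 1.16 for S8-O4. C3-C7 has covered 35% of the way to its product bond order, and O4-C2 has covered 24% of the way to its product bond order. The two forming bonds have made 29% of their change in bond order on average. The blind forecast that the transition state would be central does not hold: the saddle point is early.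

Charge is the next thing to look at. The saddle point carries a net charge of -0.02 e on partner A at the transition state and a net charge of 0.02 e on partner B at the transition state.

Now we can talk about energy, and for that you need the convention: what follows is electronic energy at ωB97M-V/def2-TZVP on geometries from B3LYP-D3(BJ)/def2-SVP in the gas phase wherever nothing else is named, with each barrier counted from the complex of the two partners. The frontier orbitals of the two partners come in here. For partner A the calculation places the HOMO of partner A at -6.7 eV at B3LYP-D3(BJ)/def2-SVP and the LUMO of partner A at -1.9 eV at B3LYP-D3(BJ)/def2-SVP. Partner B has the HOMO of partner B at -7.5 eV at B3LYP-D3(BJ)/def2-SVP and the LUMO of partner B at 0.7 eV at B3LYP-D3(BJ)/def2-SVP. The gap from the HOMO of partner A to the LUMO of partner B at B3LYP-D3(BJ)/def2-SVP, 7.3 eV, is larger than the gap from the HOMO of partner B to the LUMO of partner A at B3LYP-D3(BJ)/def2-SVP, 5.5 eV.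

Reaching the saddle point costs each partner a change of shape. The electronic distortion energy of partner B at B3LYP-D3(BJ)/def2-SVP in the gas phase, 9.0 kcal/mol, is smaller than that of partner A, 12.1 kcal/mol. Against those costs stands an electronic interaction energy of -11.0 kcal/mol between the two distorted partners at the transition state at B3LYP-D3(BJ)/def2-SVP in the gas phase. The 12.1 kcal/mol of electronic energy to distort partner A, the 9.0 kcal/mol of electronic energy to distort partner B and the electronic interaction energy of -11.0 kcal/mol between them add up to the barrier of 10.1 kcal/mol in electronic energy above the separated molecules at B3LYP-D3(BJ)/def2-SVP in the gas phase.

The whole step ends with a reaction energy in electronic energy between the minima at the two ends of the path at ωB97M-V/def2-TZVP//B3LYP-D3(BJ)/def2-SVP in the gas phase that comes to -52.0 kcal/mol.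

That leaves one height to settle. The calculation gives a barrier in electronic energy above the complex of the two partners at ωB97M-V/def2-TZVP//B3LYP-D3(BJ)/def2-SVP in the gas phase that comes to 25.4 kcal/mol. The blind forecast of 20.0 kcal/mol for the barrier in electronic energy above the complex of the two partners at ωB97M-V/def2-TZVP//B3LYP-D3(BJ)/def2-SVP in the gas phase was 5.4 kcal/mol too low.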